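`[H]/N=[C:6](\[C:1](OC)=[O:9])[CH3:8]`

A: The forecaster's first thought was that O9 of the ester group would close onto C6 while the methyl carbon C8 would shift from C6 to C1.

B: Let me read the structures for myself. The reactant is `[H]/N=[C:6](\[C:1](OC)=[O:9])[CH3:8]`, the product `[H]/N=[C:6]1\[O:9][C:1]1(OC)[CH3:8]`. C8-C6 breaks. C8-C1 forms, and C6-O9 forms as well. In the product C1, C6 and O9 make a ring of three atoms, and the nitrogen keeps its double bond to C6 on both sides.

A: Yes. From there the forecaster reasoned toward the energies. It reasoned that the reactant has a strong carbonyl double bond next to the imine. The product, in the forecaster's view, would give up that carbonyl for a carbon-oxygen single bond inside a small ring. The forecaster concluded that the product should lie high above the reactant.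

B: And what did that mean for the look of the transition state?

A: The forecaster inferred that the transition state should be late, because it thought the product so much poorer in energy than the reactant.

B: What about the methyl group at that point?

A: The forecaster pictured C8 bridging C1 and C6. It expected the new bond to C1 to be partly made and the old bond to C6 to be stretched. It guessed the stretched bond to C6 to be the longer of the two.

B: And the barrier?

A: The forecaster argued that no neighbouring lone pair would help the methyl shift in the direction of migration. It reasoned also that the small ring would add to the cost. It expected a very high barrier on both counts.

B: That is all of it. What do we set against it?

A: One saddle point and the two sides.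

The energies are electronic energies at B3LYP-D3/TZVP in the gas phase, each side as the set optimised it: the energies and the saddle point come from the RGD1 data set, which assigned the saddle point to this reaction with a trained classifier and reports no path followed from it at a DFT level. Ours are the bond orders (Wiberg, IAO basis) and the IAO charges, at B3LYP-D3(BJ)/def2-SVP on the set's geometries.

B: Geometry before energy, please. Where does the methyl carbon stand?

A: At the saddle point the reacting atoms C1, C6, C8 and O9 form a ring of four atoms. The optimised structure has C8-C1 at 1.84 Å at the transition state. On this forming bond, the forecast of 1.95 Å for C8-C1 came out 0.11 Å too long, which counts as a hit.

B: And the bond that breaks?

A: The same structure shows C8-C6 at 2.15 Å. The forecast of 2.05 Å for C8-C6 came out 0.10 Å too short, which counts as a hit.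

B: Then the oxygen. How close is O9 to C6?

A: The saddle point has C6-O9 at 2.35 Å, with a bond order of 0.19 for C6-O9. Set beside the methyl carbon's new bond, the bond order of C6-O9 at the transition state, 0.19, is smaller than that of C8-C1, 0.51.

B: How far has each bond come, counted as its share of the change between reactant and product?

A: For the two bonds of the methyl carbon, C8-C1 stands at 51% of its change in bond order at the transition state, and C8-C6 stands at 68% of its change in bond order. For the ring closure, C6-O9 stands at 14% of its change in bond order.

B: What of the carbonyl bond itself?

A: The analysis assigns a bond order of 1.47 for C1-O9.

B: And an average over the bonds that form and break?

A: The three forming and breaking bonds have made 45% of their change in bond order on average. The spread among them is expressed as a synchronicity of 0.66 at the transition state.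

B: Which brings us to the position of the saddle point.

A: The blind forecast that the transition state would be late does not hold: the saddle point is central.

B: Now the energies. What separates the two sides?

A: The calculation gives a 37.2 kcal/mol reaction energy.

B: And the way back from the product?

A: For that direction there is a reverse barrier above the product that comes to 45.2 kcal/mol.

B: How high is the forward climb?

A: The computed result is a barrier of 82.4 kcal/mol above the reactant. As for its height, the blind forecast of 68.0 kcal/mol for the barrier came out 14.4 kcal/mol too low.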